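`CNC(=O)/[CH:9]=[CH:2]\[O:7][CH2:4]/[CH:1]=[CH:5]/C>>CNC(=O)[C@@H:9]([C@H:5](C)[CH:1]=[CH2:4])[CH:2]=[O:7]`

`C/[CH:5]=[CH:1]/[CH2:4][O:7]/[CH:2]=[CH:9]\C1CC1>>C[C@H:5]([CH:1]=[CH2:4])[C@H:9](C1CC1)[CH:2]=[O:7]`

Taken from left to right as drawn, each of the two reactions is a Claisen-type [3,3]-sigmatropic rearrangement of an allyl vinyl or allyl aryl ether, sulfide or amine.

The two structures differ in one group on C9: the methylcarbamoyl member carries a methylcarbamoyl group there, the cyclopropyl member a cyclopropyl group. On the left-hand side of each reaction stands an open-chain ether. Its oxygen O7 links two carbon chains: on one side C2, joined by a double bond to C9, and on the other side C4, attached to C1, which is joined by a double bond to C5, the carbon bearing a methyl group. On the right-hand side stands an open-chain aldehyde with a terminal alkene, and O7 is the carbonyl oxygen on C2. In both reactions the new bond C9-C5 forms and O7-C4 breaks. C2-O7 rises to a double bond, and C4-C1 rises to a double bond. C9-C2 drops to a single bond, and C1-C5 drops to a single bond. The varied group sits directly on C9, one of the atoms whose bonds change, on both sides of each reaction. On the left-hand side C9 joins the group to C2 by its double bond; on the right-hand side C9 joins the group to C2 and C5 by single bonds.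

A difference of 1.0 kcal/mol or less is too close to call; above that, the lower reaction energy is the more negative or less positive one; neither the kind of energy nor the level changes: each number is an electronic reaction energy at B3LYP-D3(BJ)/def2-SVP; one definition serves both members: right-hand side less left-hand side, taken between the reactant and the product, each at its lowest located minimum; the four numbers rest on the structures optimised in the gas phase. The methylcarbamoyl member has a reaction energy of -13.6 kcal/mol in the gas phase, the cyclopropyl member one of -13.4 kcal/mol; with a difference of 0.2 kcal/mol no lower member is named. In a conductor-like polarizable continuum model of acetonitrile, -11.4 kcal/mol is computed as the reaction energy of the methylcarbamoyl member, -14.2 kcal/mol as that of the cyclopropyl member; the difference comes to 2.8 kcal/mol, and the lower value belongs to the cyclopropyl member. Run the cyclopropyl member's reaction forwards and the methylcarbamoyl member's backwards, on paper: the energy of that exchange is the cyclopropyl member's reaction energy less the methylcarbamoyl member's. The shifts from the gas phase to the conductor-like model of acetonitrile are +2.2 kcal/mol (the methylcarbamoyl member) and -0.8 kcal/mol (the cyclopropyl member): the difference goes from +0.2 kcal/mol to -2.8 kcal/mol, a change of 3.0 kcal/mol. The count for this class covers 1,477 pairs built from 1,515 reactions: a reaction energy shifts by 1.1 kcal/mol in the median, a difference by 0.5 kcal/mol (sizes only); eight in ten differences change by 1.1 kcal/mol at most; of 1,083 pairs with a lower member in the gas phase, that member is still the lower in the conductor-like model of acetonitrile in 952, the other one in none, and the call is too close in 131; the pairs counted for the class include this pair. For a pair of the class that was not counted, take the difference in the conductor-like model of acetonitrile to be its value in the gas phase: within 1.1 kcal/mol of that value eight times out of ten; the lower member stays the lower in 952 of 1,083 pairs that can be ranked; one reaction energy alone shifts by 1.1 kcal/mol in the median, at least double the 0.5 kcal/mol of a difference; what is measured is the change of medium, not the error of the continuum model. In this pair the difference changes by 3.0 kcal/mol, outside the rule's 1.1 kcal/mol; in the gas phase no lower member can be named, while in the conductor-like model of acetonitrile the cyclopropyl member lies lower.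

How often such an estimate holds was counted on some computed cases of the class; for further cases it may hold less often.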